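On seeing the two structures, the forecaster thought of a group transfer around a ring of six reacting atoms. The forecaster pictured an alkyl carbon rather than a hydrogen being handed to a carbonyl carbon, while a proton would go in the opposite sense between two oxygens.

The drawn structures set the frame. The reactant is `N[C:6]1([OH:1])C(C[C:5](O)=[O:8])C[CH2:4]1`, a four-membered ring whose carbon C6 carries an amino group and the hydroxyl group O1-H1, with a carboxylic acid side chain on the neighbouring ring carbon. The product is `N[C:6](C1C[CH2:4][C:5](O)([OH:8])C1)=[O:1]`. Between the two drawings C4-C6 breaks and O1-H1 breaks, while C5-C4 forms and O8-H1 forms. C6-O1 rises to a double bond, and C5-O8 drops to a single bond. In the product C6 belongs to a primary amide group outside the ring, and C5 is a ring carbon bearing two hydroxyl groups.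

The forecaster reasoned that the release of the small ring and the making of an amide should push the step forward. It reasoned that the attack of an alkyl carbon on a weakly electrophilic acid carbon would be costly, since a carbon-carbon single bond would have to be cleaved in the same event. The forecaster thought that the proton shuttle could do little to reduce that cost, so it expected a high barrier despite the favourable energy balance. For the geometry, the forecaster pictured the migrating carbon bridging its old and new partners with both contacts stretched, so the new carbon-carbon bond should still be long at the saddle point. The hydrogen was expected to lie about equally shared between the two oxygens. The forecaster judged the heavy-atom reorganisation to be about evenly divided between the two sides, and with a shared proton it expected a central transition state.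

Now the geometry of the calculation. The saddle point shows 2.39 Å for C4-C6 and 1.07 Å for O1-H1 and 2.45 Å for C5-C4 and 1.40 Å for O8-H1 at the transition state. How much bonding these distances carry calls for a definition: the charges are IAO charges and the bond orders are of Wiberg's kind, in the IAO basis, at B3LYP-D3(BJ)/def2-SVP on the data set's geometries. For the two carbon-carbon contacts the calculation gives a bond order of 0.27 for C4-C6 at the transition state and a bond order of 0.28 for C5-C4. For the two bonds to hydrogen it gives a bond order of 0.58 for O1-H1 and a bond order of 0.27 for O8-H1. The hydrogen thus stays closer to O1 and is less equally shared than the forecaster expected. The two carbon-oxygen bonds come with a bond order of 1.28 for C6-O1 and a bond order of 1.47 for C5-O8. On the share of change of the carbon-carbon bonds: C4-C6 has made 71% of its change in bond order, and C5-C4 has made 30% of its change in bond order. On the proton: O1-H1 has made 30% of its change in bond order, and O8-H1 has made 29% of its change in bond order. C4-C6 is further along than C5-C4 at the transition state. On average the four forming and breaking bonds stand at 40% of their change in bond order at the transition state. On the migrating carbon and its two partners the calculation finds C4 with a charge of -0.53 e, C5 with a charge of 0.48 e and C6 with a charge of 0.42 e.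

The energies need a convention: barriers are counted from the reactant as the data set optimised it on its own; unless something else is named they are given in electronic energy, in the gas phase, at B3LYP-D3/TZVP. The energies are the RGD1 data set's own, at B3LYP-D3/TZVP; the set assigned the saddle point to this reaction with a trained classifier and reports no path followed from it at a DFT level; bond orders and charges are ours, at B3LYP-D3(BJ)/def2-SVP on the data set's geometries. The data set lists this step in the opposite direction: the side told here as the reactant is the one that it lists as the product, and the barrier told here is counted from the data set's own energies of the saddle point and of that side. The calculation gives a barrier in electronic energy at B3LYP-D3/TZVP in the gas phase (above the reactant as the data set optimised it on its own) that comes to 49.7 kcal/mol. Between the two sides it gives a reaction energy in electronic energy at B3LYP-D3/TZVP in the gas phase (between the molecules of the two sides, each as the data set optimised it on its own) that comes to -20.0 kcal/mol. For the way back it gives a reverse barrier in electronic energy at B3LYP-D3/TZVP in the gas phase (above the product as the data set optimised it on its own) that comes to 69.7 kcal/mol.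

The verdicts can be taken item by item. On the barrier: the blind forecast of 48.0 kcal/mol for the barrier in electronic energy at B3LYP-D3/TZVP in the gas phase (above the reactant as the data set optimised it on its own) was 1.7 kcal/mol too low, which counts as a hit. On the new carbon-carbon bond: the blind forecast of 2.15 Å for C5-C4 at the transition state was 0.30 Å too short. On the proton's new contact: the forecast of 1.25 Å for O8-H1 was 0.15 Å too short, which counts as a hit. On the position of the saddle point: the blind forecast that the transition state would be central does not hold: the saddle point is early.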